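Let us start with what is on the board, `C[C@@H:2](C(=O)C(F)(F)F)[c:4]1[n:8][o:9][c:5](=O)[o:1]1`. C2 carries a methyl group, a hydrogen and a carbonyl group whose carbon holds a trifluoromethyl group, and its remaining bond goes to C4, a carbon of a five-membered ring. Walking round that ring from C4, we meet N8, O9, C5 and O1, and O1 closes back onto C4. So C4 stands between N8 and O1, with C2 as its substituent outside the ring. C5 stands between the two ring oxygens, O9 and O1, and it holds a carbonyl oxygen outside the ring as well.

Now the other side of the arrow: `C[C@@H:2](C(=O)C(F)(F)F)[N:8]=[C:4]=[O:1]` and `O=[C:5]=[O:9]`. The ring is gone. C2 keeps its methyl group, its hydrogen and its trifluoromethyl carbonyl group, but it now sits on N8, and beyond N8 stand C4 and O1 as an isocyanate group. C5 leaves with O9 and its carbonyl oxygen as carbon dioxide.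

Let us write the bond changes out. C2-N8 forms, and three bonds break: C2-C4, N8-O9 and C5-O1. C4-O1 rises to a double bond, and so does O9-C5. In short, C2 moves from C4 to N8, and the ring comes apart.

What do we want to know? Where on the path does the transition state lie, and how high does it stand? Do these bonds change together, or one after the other? Do the ring bonds go ahead of the bonds at C2, or do they move with them?

Two conventions go on the board. The level is B3LYP-D3(BJ)/def2-SVP in the gas phase and the energies are given in electronic energy, unless something else is named; a barrier is counted from the minimum at the reactant end of the path. Bond orders are Wiberg bond orders in the IAO basis and charges are IAO charges.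

We watch four bonds as we walk: the gap between C2 and N8, where the new bond has to appear, then C2-C4, and then the two ring bonds N8-O9 and C5-O1. We take a stop on the climb, with all four in view. At 24% of the stretch of the path in which the bonds change the electronic energy at B3LYP-D3(BJ)/def2-SVP in the gas phase is 31.0 kcal/mol above the minimum at the reactant end of the path, with C2-N8 at 2.33 Å (bond order 0.04), C2-C4 at 1.54 Å (0.90), N8-O9 at 1.66 Å (0.70), C5-O1 at 2.00 Å (0.35).

Next we look for the top of the climb. Where on the path is it? The transition state lies at 39% of the stretch of the path in which the bonds change, and judged by how far the bond changes have come, the transition state is central. And how high does it stand? The calculation gives a 36.9 kcal/mol barrier in electronic energy above the minimum at the reactant end of the path at B3LYP-D3(BJ)/def2-SVP in the gas phase, and beside it stands a 40.7 kcal/mol barrier in electronic energy above the minimum at the reactant end of the path at ωB97M-V/def2-TZVP//B3LYP-D3(BJ)/def2-SVP in the gas phase.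

Now we step over the saddle point and stop on the other side, with the same four bonds in view. At 49% of the stretch of the path in which the bonds change the electronic energy at B3LYP-D3(BJ)/def2-SVP in the gas phase is 34.9 kcal/mol above the minimum at the reactant end of the path, with C2-N8 at 2.13 Å (bond order 0.23), C2-C4 at 1.63 Å (0.69), N8-O9 at 2.05 Å (0.20), C5-O1 at 2.38 Å (0.07).

That leaves the question of sequence, and we take the ring bonds one at a time against the bonds at C2. For the carbon-oxygen bond of the ring, along the path C5-O1 changes before C2-N8, and along the path C5-O1 changes before C2-C4. For the nitrogen-oxygen bond of the ring, along the path N8-O9 changes before C2-N8, and along the path N8-O9 changes before C2-C4. And the profile as a whole, from the reactant end to the product end? The path has a single stage.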